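Which bonds have to be made and broken? In `C[C:5]1([NH2:1])C([CH:7]=[O:4])[CH2:9]1>>[H]/[N:1]=[C:5](\C)C1[CH:7]([OH:4])[CH2:9]1`, C9-C7 forms, O4-H1 forms, C5-C9 breaks and N1-H1 breaks. The class of this step gathers steps that start from one molecule, drawn from a public data set and recomputed at one level, in each of which, as here, a carbon-carbon bond forms, a hydrogen-oxygen bond forms, a carbon-carbon bond breaks, a hydrogen-nitrogen bond breaks, a carbon-nitrogen single bond becomes a double bond and a carbon-oxygen double bond becomes a single bond. For the class it counts which bonds change and which of them share an atom, nothing else in the molecule; no member has more than 10 non-hydrogen atoms.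

What is the starting molecule? It is a cyclopropane whose three ring carbons are C5, C9 and one unlabelled carbon. C5 carries a methyl group and the amino group of N1, with H1 as one of the two hydrogens on N1. C9 is the methylene carbon of the ring. The unlabelled ring carbon carries the formyl group, in which C7 bears one hydrogen and a double bond to O4.

How do the reacting atoms connect? H1 stands on N1 in the reactant and on O4 in the product. C9 is bonded to C5 in the reactant and to C7 in the product. C5-N1 rises to a double bond, and C7-O4 drops to a single bond. At the saddle point, C5, N1, H1, O4, C7 and C9 form a ring of six atoms.

What is new in the product? A new three-membered ring joins C7, C9 and the unlabelled carbon. C7 now bears the hydroxyl group made of O4 and the former H1. C5 stands outside the ring as an imine carbon with its methyl group, and N1 keeps one hydrogen.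

In this class one molecule passes through the saddle point; its barriers here are measured from the minimum at the reactant end of the path, at B3LYP-D3(BJ)/def2-SVP, gas phase, on that level's own geometries and harmonic frequencies. Zero-point energy is what a molecule's vibrations keep at absolute zero; a barrier takes in its change from starting point to saddle point. This step has an electronic barrier of 40.7 kcal/mol; with zero-point energy it stands at 37.6 kcal/mol: a correction of -3.1 kcal/mol. Counted over 53 of the class's steps, the correction has a median of -3.3 kcal/mol; the middle four fifths reach from -4.6 kcal/mol to -1.9 kcal/mol; the step told here lies inside that range. The rule to carry over: electronic barrier less 3.3 kcal/mol gives the barrier with zero-point energy, within 1.4 kcal/mol for at least four in five counted steps. Tried on this step: 40.7 kcal/mol with 3.3 kcal/mol taken off comes to 37.4 kcal/mol; the calculation gives 37.6 kcal/mol: 0.2 kcal/mol off, inside the margin.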